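`C[C:2](=[CH2:3])[C:9](C(F)F)=[N+:6]=[N-:5]`

Look first at what sits around the atoms that react. C3 is a plain methylene end, double-bonded to C2. C2 carries a methyl group and links on to C9. C9 carries a difluoromethyl group and the diazo unit: N6 is bonded to C9 and has the formal plus charge, and N5 stands at the outer end with the formal minus charge. The drawing joins the two ends of this chain: `C[C:2](=[CH2:3])[C:9](C(F)F)=[N+:6]=[N-:5]>>C[C:2]1=[C:9](C(F)F)[N:6]=[N:5][CH2:3]1`. As drawn, from left to right, this step is a 1,5-electrocyclisation of a vinyldiazo compound to a 3H-pyrazole.

C3-N5 forms, and that is the one new bond as drawn. C2-C9 rises to a double bond, and C3-C2 and C9-N6 each drop to a single bond. The product is a five-membered ring holding both nitrogens, with the methyl and difluoromethyl groups on neighbouring ring carbons and the methylene end now a ring member.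

How high is the climb to the saddle point? When somebody quotes "the barrier" for this step, which number do they mean: the one from electronic energy alone, or one with the vibrational and thermal terms in it? And how far does the figure move when only the energy method changes on the same structures?

What follows is electronic energy at ωB97M-V/def2-TZVP on geometries from B3LYP-D3(BJ)/def2-SVP in the gas phase, with each barrier counted from the minimum at the reactant end of the path, wherever nothing else is named. For this step the calculation gives a barrier of 25.2 kcal/mol at ωB97M-V/def2-TZVP//B3LYP-D3(BJ)/def2-SVP in the gas phase, in electronic energy, above the minimum at the reactant end of the path.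

Zero-point energy is the vibrational energy that a molecule keeps even in its lowest vibrational state. Counting it brings a barrier of 24.1 kcal/mol at ωB97M-V/def2-TZVP//B3LYP-D3(BJ)/def2-SVP in the gas phase, in electronic energy with zero-point energy, above the minimum at the reactant end of the path. At B3LYP-D3(BJ)/def2-SVP in the gas phase, electronic energy with zero-point energy in place of electronic energy lowers the barrier, counted from the minimum at the reactant end of the path, by 1.1 kcal/mol.

Enthalpy is the next kind, with a barrier of 23.7 kcal/mol at ωB97M-V/def2-TZVP//B3LYP-D3(BJ)/def2-SVP in the gas phase, in enthalpy, above the minimum at the reactant end of the path. Free energy then comes out as a barrier of 24.9 kcal/mol at ωB97M-V/def2-TZVP//B3LYP-D3(BJ)/def2-SVP in the gas phase, in free energy (harmonic, 1 atm), above the minimum at the reactant end of the path. The other standard state gives a barrier of 24.9 kcal/mol at ωB97M-V/def2-TZVP//B3LYP-D3(BJ)/def2-SVP in the gas phase, in free energy (harmonic, 1 M), above the minimum at the reactant end of the path.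

The low modes can be handled another way, and the calculation then arrives at a barrier of 24.6 kcal/mol at ωB97M-V/def2-TZVP//B3LYP-D3(BJ)/def2-SVP in the gas phase, in free energy (low modes after Grimme, 1 atm), above the minimum at the reactant end of the path. With the other standard state once again, the figure is a barrier of 24.6 kcal/mol at ωB97M-V/def2-TZVP//B3LYP-D3(BJ)/def2-SVP in the gas phase, in free energy (low modes after Grimme, 1 M), above the minimum at the reactant end of the path. At B3LYP-D3(BJ)/def2-SVP in the gas phase, free energy (low modes after Grimme, 1 atm) in place of electronic energy moves the barrier, counted from the minimum at the reactant end of the path, by 0.6 kcal/mol: the two values count as about the same.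

Now keep the structures and swap the energy method. Side by side, the barrier in electronic energy above the minimum at the reactant end of the path in the gas phase, always with the saddle point and the minima on both sides as optimised at B3LYP-D3(BJ)/def2-SVP, comes to 24.3 kcal/mol at B3LYP-D3(BJ)/def2-SVP, 28.4 kcal/mol at M06-2X/def2-TZVP, 26.2 kcal/mol at ωB97X-D/def2-SVP and 25.2 kcal/mol at ωB97M-V/def2-TZVP. Taking the method that supplied the geometries as the reference, going from B3LYP-D3(BJ)/def2-SVP to M06-2X/def2-TZVP//B3LYP-D3(BJ)/def2-SVP, in electronic energy in the gas phase, raises the barrier, counted from the minimum at the reactant end of the path, by 4.1 kcal/mol. For the remaining comparison on the same footing, going from B3LYP-D3(BJ)/def2-SVP to ωB97X-D/def2-SVP//B3LYP-D3(BJ)/def2-SVP, in electronic energy in the gas phase, raises the barrier, counted from the minimum at the reactant end of the path, by 1.9 kcal/mol.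

That leaves the ring itself, at the far side of the saddle point.

The step ends with a reaction energy of -15.0 kcal/mol at ωB97M-V/def2-TZVP//B3LYP-D3(BJ)/def2-SVP in the gas phase, in electronic energy, between the minima at the two ends of the path.

The step has a reaction energy of -8.6 kcal/mol at B3LYP-D3(BJ)/def2-SVP in the gas phase, in electronic energy, between the minima at the two ends of the path.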